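As drawn, the step reads `CCc1nc2c(-c3ccc(OC)nc3C)cc[n:8]c2n1[C@H](C)C1CC1.Fc1ccc([CH2:2][Br:3])cc1>>CCc1nc2c(-c3ccc(OC)nc3C)cc[n+:8]([CH2:2]c3ccc(F)cc3)c2n1[C@H](C)C1CC1.[Br-:3]`. What sits at the reacting atoms? N8 is a ring nitrogen, bonded to one ring carbon that bears hydrogen and to a fusion carbon. That fusion carbon carries the neighbouring ring nitrogen, and this nitrogen bears the cyclopropylethyl group. C2 is a methylene carbon between Br3 and a benzene ring that carries fluorine para to C2. Between the two sides, N8-C2 forms and C2-Br3 breaks. In the product N8 has a formal positive charge and Br3 stands as bromide.

What happens here is a substitution of halide by the ring nitrogen of a pyridine-type heteroarene.

What has to be known before any one number may be called the barrier? Which kind of energy is meant, and from which zero is it counted? To fix the terms, barriers count from the isolated molecules, as gas-phase electronic energy, where nothing else is named. The neural network potential OrbMol v2 gave both geometries and energies. On these terms the step carries a 24.0 kcal/mol barrier in electronic energy above the separate molecules. The path was traced from a single initial conformer.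

What becomes of that number once vibrations and the standard state count? In the treatment of low modes after Grimme, each vibration's entropy lies between that of a harmonic oscillator and that of a free rotor, the softer the vibration the closer to the rotor, while zero-point energy and enthalpy stay harmonic. Free energy (low modes treated after Grimme, 1 atm and 298 K) instead of electronic energy lifts the barrier from the separated molecules by 15.2 kcal/mol. The step now shows a 39.2 kcal/mol barrier in free energy above the isolated molecules.

And the zero itself: what changes if the count begins with the two partners held together? The same saddle point then stands at a 30.1 kcal/mol barrier in electronic energy above the two partners' complex. Counting from the partners' complex instead of the separate molecules puts 6.1 kcal/mol on the electronic barrier. The free-energy count from that zero gives a 31.6 kcal/mol barrier in free energy above the complex of both partners. The potential approximates ωB97M-V with def2-TZVPD.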